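Here is today's step, so keep your eye on the labels: `CC(C)[S@@:1](=[O:4])[S:8][CH2:2]c1cccc(C(F)(F)F)c1>>CC(C)[S:1][OH:4].FC(F)(F)c1cccc([CH:2]=[S:8])c1`. On seeing these structures, the forecaster thought that O4 should reach over and pluck H2 from C2 while S8-S1 loosens. As drawn, from left to right, this step is a syn elimination of a thiosulfinate over five centres, giving a thiocarbonyl compound and a sulfenic acid. Now read the drawing with me. S1 carries an isopropyl group, O4 and S8. S8 is joined to C2, and C2 carries H2 and an aryl ring with a trifluoromethyl group in the meta position. H2-O4 forms, H2-C2 breaks, S8-S1 breaks, S1-O4 drops to a single bond, and C2-S8 rises to a double bond.

What would such a step cost somebody who has only this drawing? The forecaster reasoned that the ring and its trifluoromethyl group should make H2 easier to transfer to an oxygen acting as a base. The forecaster reasoned that the sulfur-sulfur bond should be intrinsically weak, so the barrier should come down. Against that, the forecaster argued that the thiocarbonyl product should be a high-energy species. Balancing these points, the forecaster concluded that one figure for the barrier could be named.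

And how should the transition state look? The forecaster pictured H2 slightly past the midpoint of its transfer. It expected H2-C2 to be stretched and H2-O4 to be partly formed. The forecaster expected S8-S1 to be partly broken at that point. From all this the forecaster judged that the transition state should be central.

Now let us open the calculation. The level is ωB97M-V/def2-TZVP//B3LYP-D3(BJ)/def2-SVP in the gas phase, the energies are given in electronic energy and a barrier is counted from the reactant at its lowest located minimum, unless something else is named. What kind of saddle point do you get? It has a single imaginary frequency of 1315i cm-1, and the path has a single stage. Which atoms move in that mode? Of the stretching of the three forming and breaking bonds in the imaginary mode, H2-C2 makes up 51%, and of the stretching of the three forming and breaking bonds in the imaginary mode, S8-S1 makes up 0%.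

Take the step as a whole next: the calculation gives a 21.2 kcal/mol reaction energy between the separate, relaxed molecules of the two sides, in electronic energy at ωB97M-V/def2-TZVP//B3LYP-D3(BJ)/def2-SVP in the gas phase. How much does a continuum medium matter for the barrier? At B3LYP-D3(BJ)/def2-SVP, in electronic energy, the SMD (solvation model based on density) continuum model of toluene in place of the gas phase moves the barrier, counted from the reactant at its lowest located minimum, by 0.6 kcal/mol: the two values count as about the same. At B3LYP-D3(BJ)/def2-SVP, in electronic energy, the SMD (solvation model based on density) continuum model of acetonitrile in place of the gas phase moves the barrier, counted from the reactant at its lowest located minimum, by 0.4 kcal/mol: the two values count as about the same. And the height of the barrier itself? The barrier in electronic energy above the reactant at its lowest located minimum in the gas phase, always with the saddle point and the minima on both sides as optimised at B3LYP-D3(BJ)/def2-SVP, comes to 17.4 kcal/mol at B3LYP-D3(BJ)/def2-SVP, 22.9 kcal/mol at B3LYP-D3(BJ)/def2-TZVP, 21.8 kcal/mol at M06-2X/6-31G(d), 23.0 kcal/mol at ωB97X-D/6-311+G(d,p) and 26.3 kcal/mol at ωB97M-V/def2-TZVP. The blind forecast of 30.0 kcal/mol for the barrier in electronic energy above the reactant at its lowest located minimum at ωB97M-V/def2-TZVP//B3LYP-D3(BJ)/def2-SVP in the gas phase was 3.7 kcal/mol too high.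

Now you can measure the atoms around H2. Look at the carbon side of the transfer: the path starts with an H2-C2 distance of 1.10 Å at the reactant end of the path, and next comes an H2-C2 distance of 1.36 Å at the transition state. The forecast of 1.38 Å for H2-C2 was 0.02 Å too long, which counts as a hit. Now the oxygen side, where the calculation pairs an H2-O4 distance of 0.98 Å at the product end of the path with an H2-O4 distance of 1.24 Å at the transition state. On this bond, the forecast of 1.22 Å for H2-O4 was 0.02 Å too short, which counts as a hit. What about the sulfur-sulfur bond? Here the computed path runs from an S8-S1 distance of 2.22 Å at the reactant end of the path to an S8-S1 distance of 2.54 Å at the transition state.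

To go beyond distances you need one definition: by bond order is meant the Wiberg bond order in the IAO basis, by charge the IAO charge, at B3LYP-D3(BJ)/def2-SVP. Follow the charges over the same stretch of path. Start with the migrating hydrogen, which pairs a charge of 0.16 e on H2 at the reactant end of the path with a charge of 0.25 e on H2 at the transition state. The sulfur that keeps its isopropyl group pairs a charge of 0.92 e on S1 at the reactant end of the path with a charge of 0.69 e on S1 at the transition state. The oxygen pairs a charge of -0.81 e on O4 at the reactant end of the path with a charge of -0.65 e on O4 at the transition state.

What remains of the bonds at the saddle point? The optimised structure has an H2-O4 bond order of 0.44, an H2-C2 bond order of 0.44 and an S8-S1 bond order of 0.46. Beside them stands a C2-S8 bond order of 1.30. For the two bonds to the migrating hydrogen, H2-C2 and H2-O4 are about equally far along at the transition state, and along the path H2-C2 and H2-O4 change together. How far has each bond come? H2-O4 stands at 53% of its change in bond order at the transition state, H2-C2 stands at 55% of its change in bond order, and S8-S1 stands at 48% of its change in bond order. The three forming and breaking bonds have made 52% of their change in bond order on average, with a synchronicity of 0.96 at the transition state. On the overall look of the saddle point, the blind forecast that the transition state would be central holds: this is a central transition state.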